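Student: In `CO[C@@H:1]1[C:7](=O)[CH:4]=[C:8]1C>>CO/[CH:1]=[C:8](\C)[CH:4]=[C:7]=O`, which bonds have to change, and how high is the barrier?

Tutor: C7-C1 breaks, and it is the one bond that goes altogether. No new bond joins two atoms that were apart in the reactant. Three other bonds stay in place and change their order: C7-C4 rises to a double bond, C8-C1 rises to a double bond, and C4-C8 drops to a single bond.

To see how these changes belong together, read the reactant `CO[C@@H:1]1[C:7](=O)[CH:4]=[C:8]1C` atom by atom. It is a four-membered ring of the carbons C1, C7, C4 and C8. C1 is the ring's one saturated carbon, and it carries the methoxy group and a hydrogen. C7 is the carbonyl carbon. C4 carries a hydrogen and is joined by the ring's double bond to C8, which carries the methyl group.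

Now cut C7-C1. The ring is gone, and what remains is an open chain that runs C1, C8, C4, C7 and ends at the carbonyl oxygen. Two electron pairs are at work: the pair in C7-C1 and the second pair of C4-C8. They reappear as the second pair of C8-C1 and the second pair of C7-C4.

Check each atom in the product `CO/[CH:1]=[C:8](\C)[CH:4]=[C:7]=O`. C7 has two double bonds, one to C4 and one to its oxygen, which makes it the central carbon of a ketene. C4 keeps its hydrogen and has a single bond to C8. C8 keeps its methyl group. C1 keeps the methoxy group and its hydrogen, and it is no longer a stereocentre. Both sides of the reaction hold the same atoms, so nothing leaves, nothing arrives and no hydrogen shifts.

What does this ring opening cost in energy?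

Energies are electronic, at B3LYP-D3(BJ)/def2-SVP; the barrier is counted from the minimum at the reactant end of the path; each number in a solvent rests on single points at the gas-phase geometries and is set against the gas phase; 0.5 kcal/mol or less counts as about the same.

For this ring opening the calculation finds a barrier of 22.0 kcal/mol in the gas phase.

In acetonitrile the conductor-like model raises the barrier by 0.9 kcal/mol and SMD raises it by 1.2 kcal/mol.

In toluene the conductor-like model raises the barrier by 0.5 kcal/mol and SMD raises it by 0.8 kcal/mol: the first counts as about the same as in the gas phase.

Between the two solvents in the conductor-like model the barrier differs by 0.4 kcal/mol, which counts as about the same.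

The charges are IAO charges.

The labelled atoms are the four ring carbons of the reactant as drawn, C1, C7, C4 and C8, and the bonds that change at them are C7-C1, C7-C4, C8-C1 and C4-C8.

At the transition state the labelled atoms bear about as much charge, signs aside, as at the reactant end of the path.

In every 100 steps computed alike whose labelled atoms bear about as much charge, signs aside, at the transition state, acetonitrile in the conductor-like model lowers the barrier in 51, raises it in 16 and leaves it about the same in 33: this step belongs to the 16 with the higher barrier; in SMD acetonitrile raises this step's barrier.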